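Two bonds break and one forms in `CC(N)(N)/C=[C:5](/[C:9](O)=[O:8])[CH3:7]>>[H]/[O+]=[C-:9]\[OH:8].CC(N)(N)C=[C:5]=[CH2:7]`. As drawn, the reactant is an unsaturated carboxylic acid with a methyl group on the alkene carbon that bears the acid group; the products are a dihydroxycarbene and an allene. C9-C5 breaks, C7-H7 breaks and O8-H7 forms. The reacting atoms form a ring of five atoms at the transition state, and at the product end of the path the product molecules lie side by side in one complex.

The IAO charges on the named atoms, at B3LYP-D3(BJ)/def2-SVP, in e, each at the reactant end of the path, at the transition state and at the product end: C9 0.51, 0.22, 0.10; C5 -0.05, 0.06, 0.01; C7 -0.39, -0.50, -0.36; H7 0.16, 0.34, 0.36; O8 -0.46, -0.40, -0.43. C7 is the methyl carbon of the reactant and the terminal methylene carbon of the allene; at the transition state C7 is more negative than at the reactant end of the path, by 0.11 e, and than at the product end, by 0.14 e. C9 is the carboxyl carbon, bonded to both oxygen atoms and drawn with a formal negative charge in the carbene; on the way to the transition state C9 has become more negative by 0.29 e: the largest such shift among the named atoms. H7 is the methyl hydrogen that ends on the carbonyl oxygen O8; on the way to the transition state H7 has become more positive by 0.18 e: the largest such shift among the named atoms.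

The Wiberg bond orders (IAO basis, at B3LYP-D3(BJ)/def2-SVP) of the bonds that change, again at the reactant end of the path, the transition state and the product end: O8-H7 0.01, 0.63, 0.78; C9-C5 1.01, 0.29, 0.00; C7-H7 0.94, 0.19, 0.03; C9-O8 1.75, 1.43, 1.31; C7-C5 1.03, 1.57, 1.92; as drawn, the bond from C9 to the acid's hydroxyl oxygen also changes, from single to double, but its Wiberg orders are not listed or summed here. Over the bonds that form or break (O8-H7, C9-C5 and C7-H7), and not over those that only change their order, the synchronicity at the transition state comes to 0.96; at 1 all of them would have gone through the same share of their change in bond order. The Wiberg orders of an atom's own changing bonds, summed at the reactant end of the path, then at the transition state, then at the product end: C7 (C7-H7 and C7-C5): 1.97, 1.76, 1.95, with its lowest value at the transition state; C9 (C9-C5 and C9-O8): 2.76, 1.72, 1.31, with a value at the transition state that is neither its lowest nor its highest by as much as 0.10; H7 (O8-H7 and C7-H7): 0.95, 0.82, 0.81, with a value at the transition state that is neither its lowest nor its highest by as much as 0.10. Of every 100 named atoms, in the steps computed for this set as this one was, that have two or more changing bonds and are more negative at the transition state than at either end of the path, the sum of these bonds' orders is lowest at the transition state, by 0.10 or more against both ends, in 95, neither lowest nor highest by that much in 5, and highest in 0; C7 is one of the 95 with the lowest sum at the transition state. For the departure of the acid group as a carbene, with H7 carried from C7 to O8, the calculation gives a 92.2 kcal/mol barrier in electronic energy above the minimum at the reactant end of the path at ωB97M-V/def2-TZVP//B3LYP-D3(BJ)/def2-SVP in the gas phase.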